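You ask how high the barrier of this step is, and which of its several quoted values deserves the name.

Let us begin with what is drawn: `CCC[S:1][O:7][CH2:6][C:8]#[C:5]C(C)(C)C>>CCC[S@@:1](=[O:7])[C:5](C(C)(C)C)=[C:8]=[CH2:6]`. On the left, S1 carries a propyl group and is bonded to O7. O7 is bonded to the methylene carbon C6, and C6 is bonded to the alkyne carbon C8. The far alkyne carbon C5 bears a tert-butyl group. Across the arrow, C5-S1 forms and C6-O7 breaks. C8-C6 rises to a double bond, O7-S1 rises to a double bond, and C5-C8 drops from a triple to a double bond. At the transition state the reacting atoms form a ring of five atoms.

As drawn, from left to right, this step is a [2,3]-sigmatropic rearrangement of a propargylic sulfenate to an allenyl sulfoxide.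

From the structures alone, the forecaster reasoned that a weak sulfur-oxygen single bond and a carbon-oxygen single bond would be traded for a strong sulfur-oxygen double bond and a carbon-sulfur bond. It expected this trade to pay, and it expected the cost of turning an alkyne into an allene to take back some of the gain. For the climb, the forecaster thought the ring would be easy to reach. It expected the sulfur lone pair to be a good attacker of the alkyne. The forecaster reasoned that the tert-butyl group on C5 would add a slight penalty to an intrinsically easy step.

Now for numbers, patiently, one at a time. Unless something else is named, barriers are counted from the reactant at its lowest located minimum and given in electronic energy, in the gas phase, at ωB97M-V/def2-TZVP//B3LYP-D3(BJ)/def2-SVP. The calculation assigns this step a 22.4 kcal/mol barrier at ωB97M-V/def2-TZVP//B3LYP-D3(BJ)/def2-SVP in the gas phase, in electronic energy, above the reactant at its lowest located minimum. The blind forecast of 14.0 kcal/mol for the barrier in electronic energy above the reactant at its lowest located minimum at ωB97M-V/def2-TZVP//B3LYP-D3(BJ)/def2-SVP in the gas phase lies 8.4 kcal/mol under the calculated value.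

That value is the bare electronic energy, and it is only the first kind. Zero-point energy is the vibrational energy that every molecule retains even at absolute zero. With that term included, the step has a 21.1 kcal/mol barrier at ωB97M-V/def2-TZVP//B3LYP-D3(BJ)/def2-SVP in the gas phase, in electronic energy with zero-point energy, above the reactant at its lowest located minimum. Enthalpy comes next, and here we find a 20.6 kcal/mol barrier at ωB97M-V/def2-TZVP//B3LYP-D3(BJ)/def2-SVP in the gas phase, in enthalpy, above the reactant at its lowest located minimum. Free energy, taken harmonically, brings us to a 23.5 kcal/mol barrier at ωB97M-V/def2-TZVP//B3LYP-D3(BJ)/def2-SVP in the gas phase, in free energy (harmonic, 1 atm), above the reactant at its lowest located minimum. The treatment of the low modes is the next choice, and it yields a 22.2 kcal/mol barrier at ωB97M-V/def2-TZVP//B3LYP-D3(BJ)/def2-SVP in the gas phase, in free energy (low modes after Grimme, 1 atm), above the reactant at its lowest located minimum.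

Then comes the standard state. The harmonic treatment there yields a 23.5 kcal/mol barrier at ωB97M-V/def2-TZVP//B3LYP-D3(BJ)/def2-SVP in the gas phase, in free energy (harmonic, 1 M), above the reactant at its lowest located minimum. The low-mode treatment there yields a 22.2 kcal/mol barrier at ωB97M-V/def2-TZVP//B3LYP-D3(BJ)/def2-SVP in the gas phase, in free energy (low modes after Grimme, 1 M), above the reactant at its lowest located minimum.

Return now to electronic energy and ask where the count starts. The structure at the reactant end of the path offers a starting point of its own. Counted from there, the step has a 22.4 kcal/mol barrier at ωB97M-V/def2-TZVP//B3LYP-D3(BJ)/def2-SVP in the gas phase, in electronic energy, above the minimum at the reactant end of the path.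

Finally, let us see where the step leads. The step ends with a -1.9 kcal/mol reaction energy at ωB97M-V/def2-TZVP//B3LYP-D3(BJ)/def2-SVP in the gas phase, in electronic energy, between the minima at the two ends of the path. It also has a -2.0 kcal/mol reaction energy at ωB97M-V/def2-TZVP//B3LYP-D3(BJ)/def2-SVP in the gas phase, in electronic energy, between the reactant and the product, each at its lowest located minimum. The path shows a 6.6 kcal/mol reaction energy at B3LYP-D3(BJ)/def2-SVP in the gas phase, in electronic energy, between the minima at the two ends of the path. As for the balance of the whole step, the blind forecast of -22.0 kcal/mol for the reaction energy in electronic energy between the reactant and the product, each at its lowest located minimum at ωB97M-V/def2-TZVP//B3LYP-D3(BJ)/def2-SVP in the gas phase lies 20.0 kcal/mol under the calculated value.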